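`Fc1c(F)c(F)c([C:6]2=[CH:1][CH2:9][C:3](=[O:4])[CH2:7]2)c(F)c1F`

On the ring of this ketone, C6 carries a pentafluorophenyl group, C1 next to it carries one hydrogen, and the carbonyl carbon C3 stands between two methylene groups, C9 and C7: `Fc1c(F)c(F)c([C:6]2=[CH:1][CH2:9][C:3](=[O:4])[CH2:7]2)c(F)c1F>>[O+:4]#[C-:3].Fc1c(F)c(F)c([C:6]([CH:1]=[CH2:9])=[CH2:7])c(F)c1F`. The step drawn here, read from left to right, is a cheletropic loss of carbon monoxide from a cyclic ketone to a diene.

The starting ketone, `[O:4]=[C:3]1[CH2:9][CH:1]=[C:6](c2c(F)c(F)c(F)c(F)c2F)[CH2:7]1`, is a five-membered carbon ring: C6, C1, C9, C3 and C7 in that order round the ring. C6 and C1 share the ring double bond, and O4 is the carbonyl oxygen on C3. C9 joins C1 to C3, and C7 joins C6 to C3, so one methylene stands on each side of the carbonyl carbon. The aryl ring has fluorine on all five of its free positions, and it is on the same carbon on both sides of the arrow. The hydrogens stay put too: C1 keeps its one, C9 and C7 their two each.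

Two bonds break, C9-C3 and C7-C3. These are the two ring bonds to the carbonyl carbon, so the ring opens and C3 leaves with O4 as carbon monoxide, `[C-:3]#[O+:4]`. C3-O4 rises to a triple bond as drawn, with a formal negative charge on C3 and a formal positive charge on O4. What stays behind is the open chain `[CH2:9]=[CH:1][C:6](=[CH2:7])c1c(F)c(F)c(F)c(F)c1F`, with C9, C1, C6 and C7 in a row. C9-C1 rises to a double bond, C6-C7 rises to a double bond, and C1-C6 drops to a single bond. The diene ends in two methylene groups, C9 and C7, and C6 carries the aryl group on an inner carbon.

Counted from the reactant at its lowest located minimum: electronic energies, gas phase, geometries from B3LYP-D3(BJ)/def2-SVP throughout. 53.4 kcal/mol at M06-2X/def2-TZVP, 55.6 kcal/mol at ωB97M-V/def2-TZVP: this step's barrier moves by +2.2 kcal/mol between the two. That move has a median of +2.4 kcal/mol in its class (378 steps computed alike) and runs from +2.0 kcal/mol to +2.7 kcal/mol in eight of ten: this step lies inside that span. The barrier at M06-2X/def2-TZVP with the class's median added came within 0.4 kcal/mol of the barrier at ωB97M-V/def2-TZVP in eight of ten or more of these steps: allow for as much on a next step of the class. Tried on this step: 55.8 kcal/mol expected, 55.6 kcal/mol found at ωB97M-V/def2-TZVP: off by 0.2 kcal/mol, inside the allowance.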